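How high is the barrier when the fluorophenyl ring of this pyrazole turns on its bond? The drawing comes first: `CN1Cc2n[n:10]([CH2:2]c3cccc(-c4cccc(C#N)c4)c3)[c:3](-[c:9]3[cH:5]ccc[c:6]3[F:7])[c:8]2[CH2:1]1`. The pyrazole shares an edge with a second five-membered ring that holds a methylated nitrogen, and its N10 carries a benzyl arm whose ring bears a second phenyl ring with a nitrile group. The moving part is C3-C9, the bond from the pyrazole carbon to the fluorophenyl ring. The motion is a rotation about the bond between two aromatic rings, by way of the flat form. Around C3-C9, N10 bears a methylene carbon, C8 belongs to a fused ring, C6 bears a fluorine and C5 bears a hydrogen. In the flat form N10 lines up with C5, and C8 with C6.

The forecast, made from the drawing alone, began with C3, which it saw wedged between two crowded neighbours, the benzylic methylene on N10 and the ring-fusion methylene on C8. It judged the chosen flat form the easier of the two, because the small hydrogen H5 then faces the substituted N10 while the fluorine F7 stays clear of the benzylic group. It reasoned that fusing two five-membered rings widens the outer angle at C8 and pulls that methylene away from the aryl ring, leaving F7 only moderate crowding from H1 and the pi cloud of C8, perhaps eased by weak attraction to the methylene hydrogens. The main penalty, in its view, lay in H5 pressing against the benzylic methylene, which must splay outward while its bulky aryl arm stands roughly perpendicular to the pyrazole. Conjugation between the rings, it judged, gives back a little in the flat geometry, yet too little to offset this crowding. It pictured a clearly twisted start, wider than in simple biaryls with five-membered rings on account of the nitrogen substituent, and allowed for face-to-face contact between the benzyl arm and the fluorophenyl ring as a further small cost of flattening. From these reasons it settled on a modest barrier.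

All of this is for the gas phase, in electronic energy, with barriers taken from the minimum where the turn starts. In place of DFT stands OrbMol v2, a neural network potential whose teacher was ωB97M-V/def2-TZVPD; only one starting conformer was followed. The path crosses a saddle point 5.9 kcal/mol above the start. Start and end differ by 0.6 kcal/mol and count as level. The geometry can be read in turn at the outset, at the top and at the finish. At the top the twist about C3-C9 comes to 2°; it is about 60° at the outset and about 55° at the finish. The torsion angle N10-C3-C9-C6 is -179° at the top. Across the pair N10 and C5, the benzyl methylene faces the ring hydrogen. The nearest approach on that side is H2···H5 at 1.91 Å. Across the pair C8 and C6, the methylene of the fused ring faces the fluorine. At the top H1···F7 is down to 2.29 Å. The bond itself and the outer angle at C3 complete the picture. C3-C9 moves from 1.47 Å through 1.48 Å at the top to 1.47 Å. At the outset the angle C8-C3-C9 is 133°, at the top 131°, at the finish 131°. The other way through the plane, with N10 facing C6, was not computed. Two verdicts remain. The forecast of 4.5 kcal/mol for the barrier was 1.4 kcal/mol too low. The forecast of 50° for the twist at the start was about 10° too narrow.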